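A: Take `CC(=O)[C:7]1=[N:8][C@H:3](C)[CH2:2]1`. The acetyl group sits on C7, a methyl group and a hydrogen sit on C3, and C2 is a methylene end lying between C3 and C7. N8 carries no substituent.

B: And the other side of the arrow?

A: The whole step as drawn is `CC(=O)[C:7]1=[N:8][C@H:3](C)[CH2:2]1>>CC(=O)[C:7](/[N:8]=[CH:3]\C)=[CH2:2]`.

A: As drawn, from left to right, this step is a four-electron ring opening of a 1-azetine.

B: Which bonds have to change?

A: C2-C3 breaks. C2-C7 rises to a double bond, and N8-C3 rises to a double bond. C7-N8 drops to a single bond.

B: So the acetyl group stays attached to C7 throughout, and the methyl group stays on C3. How long is the breaking bond at the saddle point?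

A: The path runs from a C2-C3 distance of 1.56 Å at the reactant end of the path to a C2-C3 distance of 2.16 Å at the transition state. By bond order is meant the Wiberg bond order in the IAO basis, by charge the IAO charge, at B3LYP-D3(BJ)/def2-SVP.

B: Then how far has each bond come?

A: The breaking bond stands as C2-C3 with a bond order of 0.55 at the transition state, and C2-C3 has made 47% of its change in bond order. The three others appear as C2-C7 with a bond order of 1.32, N8-C3 with a bond order of 1.35 and C7-N8 with a bond order of 1.51.

B: Where does that place the structure between reactant and product?

A: This is a central transition state. The path runs in one stage.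

B: What happens to the charge at the two ends of the breaking bond?

A: The calculation places a charge of -0.29 e on C2 at the reactant end of the path and a charge of -0.33 e on C2 at the transition state. The other end shows a charge of 0.03 e on C3 at the reactant end of the path and a charge of 0.07 e on C3 at the transition state.

B: How high is the climb?

A: The level is PBE0-D3(BJ)/def2-TZVP//B3LYP-D3(BJ)/def2-SVP in the gas phase and the energies are given in electronic energy, unless something else is named; a barrier is counted from the reactant at its lowest located minimum. The calculation gives a barrier in electronic energy above the reactant at its lowest located minimum at PBE0-D3(BJ)/def2-TZVP//B3LYP-D3(BJ)/def2-SVP in the gas phase that comes to 40.2 kcal/mol.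

B: And where does the step end?

A: The open-chain product lies at a reaction energy of -1.1 kcal/mol in electronic energy between the separate, relaxed molecules of the two sides at PBE0-D3(BJ)/def2-TZVP//B3LYP-D3(BJ)/def2-SVP in the gas phase.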